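Notes to self, on one saddle point and the several barriers it carries.

In `CC[CH:9]=[N+:1]=[N-:5]`, C9 carries an ethyl group and one hydrogen and is bonded to N1, with N5 at the end of the chain. N1 has the formal plus charge and N5 the formal minus charge. In `O=C(C(F)(F)F)[C:8]1=[CH:4]CCC1`, C8 and C4 are the double bond of a five-membered carbocycle. C8 carries a carbonyl group, whose carbon bears a trifluoromethyl group, and C4 carries one hydrogen. The remaining three ring atoms are methylene groups.

The whole step as drawn is `CC[CH:9]=[N+:1]=[N-:5].O=C(C(F)(F)F)[C:8]1=[CH:4]CCC1>>CC[C@H:9]1[N:1]=[N:5][C@H:4]2CCC[C@@:8]12C(=O)C(F)(F)F`. Two bonds form: C9-C8 and N5-C4. In the same step C9-N1 drops to a single bond, and C8-C4 drops to a single bond. The product holds a further five-membered ring, made of C9, N1, N5, C4 and C8, and C8 now bears four carbon substituents. N1 and N5 have lost their formal charges.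

As drawn, from left to right, this step is a 1,3-dipolar cycloaddition of a diazo compound to an alkene.

In the optimised saddle point the reacting atoms form a ring of five atoms, and the carbonyl group on C8 is s-trans.

How high is the barrier of this one saddle point? Counted from where? And what happens to its number from one level of theory to another?

Unless something else is named, an energy here is an electronic energy at ωB97M-V/def2-TZVP on geometries from B3LYP-D3(BJ)/def2-SVP in the gas phase and a barrier is counted from the separated molecules. On that footing the calculation gives a barrier of 7.7 kcal/mol above the separated molecules, in electronic energy at ωB97M-V/def2-TZVP//B3LYP-D3(BJ)/def2-SVP in the gas phase.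

Now the starting point of the count. The two partners also form a complex at the reactant end of the path, a minimum of its own, and the count can start there. From that minimum the same saddle point has a barrier of 14.7 kcal/mol above the complex of the two partners, in electronic energy at ωB97M-V/def2-TZVP//B3LYP-D3(BJ)/def2-SVP in the gas phase.

The distance between the two zeros can also be read at the level that made the geometries. Counted from the complex of the two partners the barrier in electronic energy at B3LYP-D3(BJ)/def2-SVP in the gas phase is 10.3 kcal/mol higher than counted from the separated molecules. The depth of the complex is no sharp number here: in a double-zeta basis close partners borrow each other's basis functions, and that lowers both the complex and the transition state by a few kcal/mol against the separated molecules.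

Now the level of theory, with the structures held fixed. Side by side, one set of structures, the saddle point and the minima on both sides as optimised at B3LYP-D3(BJ)/def2-SVP, gives a barrier in electronic energy above the separated molecules in the gas phase of 3.6 kcal/mol at B3LYP-D3(BJ)/def2-SVP, 4.7 kcal/mol at M06-2X/6-31G(d), 7.4 kcal/mol at ωB97X-D/6-311+G(d,p), 10.3 kcal/mol at ωB97X-D/def2-TZVP and 7.7 kcal/mol at ωB97M-V/def2-TZVP.

How does each level stand against the one that made the geometries? Taking them one at a time, from B3LYP-D3(BJ)/def2-SVP to M06-2X/6-31G(d)//B3LYP-D3(BJ)/def2-SVP the barrier, counted from the separated molecules, rises by 1.1 kcal/mol; both barriers are in electronic energy in the gas phase. Next in line, from B3LYP-D3(BJ)/def2-SVP to ωB97X-D/6-311+G(d,p)//B3LYP-D3(BJ)/def2-SVP the barrier, counted from the separated molecules, rises by 3.8 kcal/mol; both barriers are in electronic energy in the gas phase. And for the third comparison, from B3LYP-D3(BJ)/def2-SVP to ωB97X-D/def2-TZVP//B3LYP-D3(BJ)/def2-SVP the barrier, counted from the separated molecules, rises by 6.7 kcal/mol; both barriers are in electronic energy in the gas phase.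

Where does the step lead, once the new ring is closed?

The step has a -31.6 kcal/mol reaction energy between the minima at the two ends of the path, in electronic energy at ωB97M-V/def2-TZVP//B3LYP-D3(BJ)/def2-SVP in the gas phase. The same path shows a -22.4 kcal/mol reaction energy between the minima at the two ends of the path, in electronic energy at B3LYP-D3(BJ)/def2-SVP in the gas phase.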